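Two bonds have to break in `CO[C:1]1=[C:6](c2ccco2)[C@H:7]2CC[C@@H:2]1[C:4]2=[O:3]>>CO[C:1]1=[CH:2]CC[CH:7]=[C:6]1c1ccco1.[C-:4]#[O+:3]`: C7-C4 and C2-C4. Both belong to C4, the carbonyl carbon that bridges C7 and C2, and C4 leaves with O3 as one molecule. C1 bears the methoxy group and C6 bears the furan ring. C1 is bonded to C2, C6 is bonded to C7, and a two-carbon chain joins C7 and C2 on the other side. As drawn, C7-C6 rises to a double bond, C1-C2 rises to a double bond, C4-O3 rises to a triple bond, and C6-C1 drops to a single bond. The carbon ring left behind has six members.

As drawn, from left to right, this step is a cheletropic loss of carbon monoxide from a cyclic ketone to a diene.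

How high does the saddle point lie on the way to these products? A height needs a zero and a level of theory, and both have to be named before any figure can mean something. What follows is electronic energy at ωB97M-V/def2-TZVP on geometries from B3LYP-D3(BJ)/def2-SVP in the gas phase, with each barrier counted from the reactant at its lowest located minimum, wherever nothing else is named. On that footing, the calculation finds a barrier of 38.0 kcal/mol above the reactant at its lowest located minimum, in electronic energy at ωB97M-V/def2-TZVP//B3LYP-D3(BJ)/def2-SVP in the gas phase.

From which point is that height counted? The left side of the reaction is one molecule, so there are two separated partners on neither side of the choice. The path of the step begins at a minimum of its own, and that minimum is a second possible starting point. Counted from there, the step shows a barrier of 38.0 kcal/mol above the minimum at the reactant end of the path, in electronic energy at ωB97M-V/def2-TZVP//B3LYP-D3(BJ)/def2-SVP in the gas phase.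

What becomes of the figure when the structures are kept and only the method of evaluating their energies is exchanged? Level after level on the same structures (the saddle point and the minima on both sides, from B3LYP-D3(BJ)/def2-SVP), the barrier in electronic energy above the reactant at its lowest located minimum in the gas phase reads 34.2 kcal/mol at B3LYP-D3(BJ)/def2-SVP, 33.0 kcal/mol at B3LYP-D3(BJ)/6-31G(d), 34.9 kcal/mol at M06-2X/6-311+G(d,p), 35.1 kcal/mol at M06-2X/def2-TZVP and 38.0 kcal/mol at ωB97M-V/def2-TZVP.

How large is each change against the level that produced the geometries? Three comparisons share that one reference. For the first, in electronic energy in the gas phase, the change from B3LYP-D3(BJ)/def2-SVP to B3LYP-D3(BJ)/6-31G(d)//B3LYP-D3(BJ)/def2-SVP lowers the barrier, counted from the reactant at its lowest located minimum, by 1.2 kcal/mol. For the second, in electronic energy in the gas phase, the change from B3LYP-D3(BJ)/def2-SVP to M06-2X/6-311+G(d,p)//B3LYP-D3(BJ)/def2-SVP moves the barrier, counted from the reactant at its lowest located minimum, by 0.7 kcal/mol: the two values count as about the same. For the third, in electronic energy in the gas phase, the change from B3LYP-D3(BJ)/def2-SVP to M06-2X/def2-TZVP//B3LYP-D3(BJ)/def2-SVP moves the barrier, counted from the reactant at its lowest located minimum, by 0.9 kcal/mol: the two values count as about the same.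

Where does the step lead once the saddle point is passed? The right side holds the diene `COC1=CCCC=C1c1ccco1` and carbon monoxide `[C-]#[O+]`. The step has a reaction energy that comes to 4.5 kcal/mol between the minima at the two ends of the path, in electronic energy at ωB97M-V/def2-TZVP//B3LYP-D3(BJ)/def2-SVP in the gas phase. The path also has a reaction energy that comes to 7.0 kcal/mol between the minima at the two ends of the path, in electronic energy at B3LYP-D3(BJ)/def2-SVP in the gas phase.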